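`Fc1ccc([C:3]#[N+:8][O-:2])cc1.C[C:1]#[C:6]C=O`

Two bonds have to be made, C3-C6 and O2-C1, and the step that makes them is drawn as `Fc1ccc([C:3]#[N+:8][O-:2])cc1.C[C:1]#[C:6]C=O>>C[c:1]1[o:2][n:8][c:3](-c2ccc(F)cc2)[c:6]1C=O`. As drawn, from left to right, this step is a 1,3-dipolar cycloaddition of a nitrile oxide to an alkyne.

Notes on the left side. The nitrile oxide `Fc1ccc([C:3]#[N+:8][O-:2])cc1` is a benzene ring carrying a chain of three atoms, C3, N8 and O2, with C3 attached to the ring and a fluorine on the ring carbon para to C3. C3-N8 is drawn as a triple bond; N8 has the formal plus charge and O2 the formal minus charge. The alkyne `C[C:1]#[C:6]C=O` is a small aldehyde, a chain of four carbons: a methyl group stands on C1, a formyl group stands on C6, and C6-C1 is the triple bond.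

Now the right side. The product `C[c:1]1[o:2][n:8][c:3](-c2ccc(F)cc2)[c:6]1C=O` is a neutral isoxazole, one molecule holding every atom of both reactants. Its new ring has five members, read as C1, O2, N8, C3, C6 and back to C1. C3-C6 is the new bond from the carbon with the fluorophenyl group to the carbon with the formyl group. O2-C1 is the new bond from the oxygen to the carbon with the methyl group. Nothing comes apart completely in the drawing. C3-N8 drops to a double bond, and C6-C1 drops to a double bond. N8 and O2 carry no formal charge on this side.

Electronic energies in the gas phase are used throughout; one set of geometries, optimised at B3LYP-D3(BJ)/def2-SVP, serves both levels; reaction energies are differences between the separate, relaxed molecules of the two sides. The reaction energy of this step is -84.4 kcal/mol at B3LYP-D3(BJ)/def2-SVP, -88.4 kcal/mol at ωB97M-V/def2-TZVP; that is a shift of -4.0 kcal/mol. Over 231 counted steps of this class, the shift has its median at -3.5 kcal/mol; -4.5 kcal/mol to -2.6 kcal/mol holds eight of ten; this step is among those counted and lies inside that span. For a further step in this class, take 3.5 kcal/mol off the value at B3LYP-D3(BJ)/def2-SVP, and the result estimates its reaction energy at ωB97M-V/def2-TZVP, give or take 1.0 kcal/mol (how far the span above reaches from its median); the margin tells how well the one level can stand in for the other in this class, not how accurate either is. For this step the rule yields -84.4 kcal/mol less 3.5 kcal/mol, that is -87.9 kcal/mol; the value computed at ωB97M-V/def2-TZVP is -88.4 kcal/mol, 0.5 kcal/mol away, inside the margin.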